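`C[C@]1(C=O)[NH:9][CH2:5]1>>C[C@]1(C=O)[NH2+:9][CH-:5]1` is the first reaction and `N[c:3]1[nH][c:4](=O)[o:6][cH:8]1>>N[C@:3]1([CH:8]=[O:6])N[C:4]1=O` is the second. Question to keep in mind: between the hydrogen shift from carbon to nitrogen in the aziridine and the ring contraction of the oxazolone, how does the gap between the two barriers in electronic energy compare with the gap in free energy?

Start with the aziridine, `C[C@]1(C=O)[NH:9][CH2:5]1`. It is a ring of three atoms: one nitrogen and two carbons. One ring carbon is fully substituted and stereogenic; besides its two ring bonds it bears a methyl group and a formyl group. The other ring carbon is C5, a methylene with two hydrogens, one of them H5. The ring nitrogen is N9, and it bears one hydrogen at the start. C5 and N9 are direct neighbours in the ring. Two bonds change: C5-H5 breaks and N9-H5 forms. One bond breaks, one bond forms, and H5 is an end of each. The product is `C[C@]1(C=O)[NH2+:9][CH-:5]1`. N9 now has two hydrogens, four bonds and a positive formal charge. C5 is left with one hydrogen, three bonds and a negative formal charge. The two charges stand on neighbouring ring atoms, and the molecule is neutral overall. Every bond between heavy atoms is drawn alike on both sides: the ring, the methyl group and the formyl group all come through untouched. New at the end are the pair of formal charges and a second nitrogen-hydrogen bond.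

Now the oxazolone, `N[c:3]1[nH][c:4](=O)[o:6][cH:8]1`. It is a ring of five atoms with one oxygen and one nitrogen in it. Going round: C3, which bears an amino group; the ring nitrogen with its hydrogen; C4, a carbonyl carbon with its oxygen outside the ring; the ring oxygen O6; and C8, which bears one hydrogen and is joined back to C3. Four bonds are involved. O6-C4 breaks, which opens the ring. C3-C4 forms. C8-O6 rises to a double bond, and C3-C8 drops to a single bond. At the saddle point the reacting atoms C3, C4, O6 and C8 form a ring of four atoms. The product is `N[C@:3]1([CH:8]=[O:6])N[C:4]1=O`. Its ring has three atoms: two carbons and one nitrogen. C3 is now fully substituted, bonded to the amino group, the ring nitrogen, C4 and C8. C4 is still a carbonyl carbon, now bonded to the ring nitrogen and to C3. C8 and O6 have left the ring and make up a formyl group attached to C3.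

Side by side, from the drawings alone. Alike: each product is a three-membered ring with one nitrogen in it, and in each a fully substituted ring carbon bears a formyl group. Each reactant is a heterocycle with a hydrogen on its ring nitrogen. Unlike: the aziridine has its formyl group from the start and its skeleton is untouched, whereas the oxazolone builds its formyl group out of two ring atoms and trades a ring of five for a ring of three. The hydrogen shift ends with formal charges drawn on two atoms; the ring contraction is drawn uncharged on both sides. The substituents differ too: a methyl group on one molecule, an amino group and a ring carbonyl on the other. All four hydrogens of the oxazolone end on the atoms that held them at the start. Read off the drawings, one or more of the bonds that form or break in the first reaction end at a hydrogen atom, in the second reaction none does; both start from one molecule and end as one.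

All barriers here stand at ωB97M-V/def2-TZVP on geometries from B3LYP-D3(BJ)/def2-SVP in the gas phase; each barrier is counted from the minimum at the reactant end of the path. A frequency calculation at B3LYP-D3(BJ)/def2-SVP gives the zero-point and thermal terms; the temperature is 298.15 K. The first reaction's barrier in kcal/mol: electronic energy 67.2; with zero-point energy 63.5; enthalpy 63.5; free energy (harmonic, 1 atm) 63.5; free energy (low modes after Grimme, 1 M) 63.5. The barrier of the second reaction, kind by kind, in kcal/mol: 64.9 (electronic energy), 61.2 (with zero-point energy), 61.9 (enthalpy), 60.4 (free energy, harmonic, 1 atm), 60.4 (free energy, low modes after Grimme, 1 M). A move of the standard state from 1 atm to 1 M changes neither free-energy barrier: one species goes in and one saddle point comes out in each reaction. Apart from the standard state, the last step moves the first reaction's barrier by 0.0 and the second's by 0.0 kcal/mol: the low modes' treatment after Grimme.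

Hydrogen shift on the aziridine against ring contraction of the oxazolone: the first reaction's barrier less the second's is +2.3 kcal/mol in electronic energy and +3.1 kcal/mol in free energy (low modes after Grimme, 1 M): the gap moves by no more than 1.0 kcal/mol. For the move of a hydrogen from ring carbon to ring nitrogen, among the 624 reactions from one molecule, where a hydrogen goes from carbon to nitrogen, the zero-point step has a median of -3.9 and its first and last tenth at -4.9 and -3.1 kcal/mol: the first reaction's, -3.7 kcal/mol, lies between these two tenths. On the side of the ring contraction, the second reaction's zero-point step, -3.7 kcal/mol, lies below the first tenth of the 2,894 reactions from one molecule with no hydrogen among the atoms whose bonds form or break, whose changing bonds close a ring of four: median -1.9, first and last tenth -3.3 and -0.8 kcal/mol. Both isomerisations next to each other: zero-point energy shifts the first reaction's barrier by -3.7 and the second's by -3.7 kcal/mol: the two steps are about the same. Count the bonds to hydrogen off the drawings, seven in the aziridine and four in the oxazolone; the first reaction has seven modes above 2,500 cm-1 in the reactant and six at the saddle point; the second has four and four; in both the first count equals the number of bonds to hydrogen atoms. Hydrogen on the move in one case, heavy atoms alone in the other: the modes above 2,500 cm-1 move the first reaction's barrier by -4.6 and the second's by -0.9 kcal/mol: the first reaction's part is the lower by 3.7 kcal/mol; all other modes together move the first's by +0.9 and the second's by -2.8 kcal/mol. Lastly, set against other pairs, in 79 of 100 pairs of this kind the zero-point step is the lower where a hydrogen is among the atoms whose bonds form or break; in this pair the two steps are about the same.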